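`[CH3:5][OH:6].CCOC(C)(C)[CH:7]=[O:9]>>[CH2:5]=[O:6].CCOC(C)(C)[CH2:7][OH:9]`

`[CH3:5][OH:6].CC(C)(c1ccccn1)[CH:7]=[O:9]>>[CH2:5]=[O:6].CC(C)(c1ccccn1)[CH2:7][OH:9]`

The pair shown is made of two reactions of a single class: from left to right as drawn, an uncatalysed transfer of two hydrogens from an alcohol to a carbonyl group each time.

In the ethoxy member and the 2-pyridyl member alike, the left-hand side holds methanol, with carbon C5 and oxygen O6, beside an aldehyde whose carbonyl group, C7 and O9, hangs on a carbon with two methyl groups. The right-hand side of each holds formaldehyde, built from C5 and O6, beside a primary alcohol in which C7 is a methylene carbon carrying the hydroxyl oxygen O9. Two bonds form, H5-C7 and H6-O9: C7 carries the former H5 and O9 carries the former H6 on the right-hand side. Two bonds break, H5-C5 and O6-H6, both in the methanol. C5-O6 rises to a double bond and C7-O9 drops to a single bond. The one group that is changed sits on the carbon joined to C7. In the ethoxy member that carbon bears an ethoxy group, bound through its oxygen; in the 2-pyridyl member it bears a 2-pyridyl ring, bound through the ring carbon next to the ring nitrogen. Each group stands in the aldehyde on the left-hand side and in the alcohol on the right-hand side, with that one carbon between it and C7.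

The reaction energies compared are electronic ones, from the single level B3LYP-D3(BJ)/def2-SVP; one definition serves both members: right-hand side less left-hand side, taken between the separate, relaxed molecules of the two sides; in the solvent model no structure is relaxed again: reactants and products stand as optimised in the gas phase; which member has the lower, that is the more negative, reaction energy is said only for differences above 1.0 kcal/mol.

The ethoxy member has a reaction energy of 1.5 kcal/mol in the gas phase, the 2-pyridyl member one of 0.4 kcal/mol, so that the 2-pyridyl member lies 1.1 kcal/mol lower.

Taken in a conductor-like polarizable continuum model of acetonitrile, the reaction energy is 2.5 kcal/mol in the ethoxy member's case and 1.2 kcal/mol in the 2-pyridyl member's: the 2-pyridyl member is lower in reaction energy by 1.3 kcal/mol.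

The difference, the 2-pyridyl member's reaction energy less the ethoxy member's, is what a formal exchange would cost or give: the 2-pyridyl member's reaction forwards together with the ethoxy member's backwards.

From the gas phase to the conductor-like model of acetonitrile, +1.0 kcal/mol is the shift of the ethoxy member's reaction energy and +0.8 kcal/mol that of the 2-pyridyl member's; that takes the difference from -1.1 kcal/mol to -1.3 kcal/mol: a change of 0.2 kcal/mol.

The count for this class covers 242 pairs built from 215 reactions: signs aside, the median is 0.8 kcal/mol for a reaction energy's shift and 0.5 kcal/mol for a difference's change, and 1.1 kcal/mol bounds the change in eight pairs out of ten; ranking is possible in the gas phase for 153 pairs: in the conductor-like model of acetonitrile the ranking comes out the same in 143, opposite in none, too close to call in 10; this pair is part of that count.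

Given a further pair from this class, the difference in the gas phase serves as the estimate in the conductor-like model of acetonitrile, to within 1.1 kcal/mol eight times out of ten; in 143 of the 153 ranked pairs the lower member stays the same; for a single reaction energy the median shift is 0.8 kcal/mol, above the difference's 0.5 kcal/mol yet under two times that; the 1.1 kcal/mol reflects how the differences scatter, not how accurate the continuum model is.

This pair: a change of 0.2 kcal/mol in the difference, within the 1.1 kcal/mol that covers eight pairs in ten; and the 2-pyridyl member keeps the lower reaction energy from the gas phase to the conductor-like model of acetonitrile.

How often such an estimate holds was counted on some computed cases of the class; for further cases it may hold less often.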